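How far along its path does the saddle point of this ring opening lie, and does this step go with its class?

Begin at the reactant end of the path, before any bond has started to change, where the four-membered ring is still closed. The step as drawn is `CO[C:8]1=[C:4](OC)[C@@H:5](Oc2ccccc2)[C:1]1=O>>CO[C:8](/[C:4](OC)=[CH:5]/Oc1ccccc1)=[C:1]=O`. The step drawn here, read from left to right, is an electrocyclic ring opening of a cyclobutenone to a vinylketene.

On the left stands the cyclobutenone, and its four-membered ring is made of C1, C5, C4 and C8. C1 is the carbonyl carbon: it holds the ketone oxygen and is bonded to C5 and to C8. C8 and C4 are joined by the ring's double bond, and each of them bears a methoxy group. C5 is the one saturated ring carbon. It bears a hydrogen and a phenoxy group, and it is a stereocentre as drawn. The phenoxy group thus stands on one end of C1-C5, and the carbonyl oxygen on the other. The methoxy groups stand on the neighbours of those two atoms: one on C8, bonded to C1, and one on C4, bonded to C5.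

On the right stands the vinylketene, an open chain. C1 now carries its oxygen and C8, with a double bond to each. C8 keeps its methoxy group and is singly bonded to C4. C4 keeps its methoxy group and is double-bonded to C5. C5 keeps its hydrogen and its phenoxy group, and as a doubly bonded carbon it is no stereocentre in the product.

Reading the two sides against each other gives four bonds that change. C1-C5 breaks. C1-C8 rises to a double bond. C4-C5 rises to a double bond. C8-C4 drops to a single bond. Nothing new is joined: every pair of atoms bonded in the product was already bonded in the reactant.

So the question becomes this: between the closed ring and the open chain, at what point of the path does the saddle point stand, and how far has the breaking bond come there?

At B3LYP-D3(BJ)/def2-SVP in the gas phase: electronic energies, counted from the minimum at the reactant end of the path; a bond's progress is the share made of its change in Wiberg bond order between the path's two ends. This step's barrier is 24.2 kcal/mol and its reaction energy +18.1 kcal/mol. The saddle point in numbers: C1-C5 2.26 Å (bond order 0.31). The 632 steps of its class, computed alike, have a median of 59% for how far the breaking bond has come at the saddle point, and eight of ten lie between 56% and 63%; here it is 69%: this step lies over the upper end of that span. Up to a reaction energy of -1.5 kcal/mol, their median, these steps make up the half with the lower reaction energies, with saddle points at a median of 58%; the other half at 60%: in this class the bonds have come less far at the saddle points of the steps with the lower reaction energies; this step is of the half with the higher reaction energies. The 87 classes computed alike, cut in three by their median reaction energies: in the most downhill third (-107.9 kcal/mol to -31.5 kcal/mol) the classes' saddle points lie at a median of 27%, in the middle third at 39%, in the third at the uphill end (-9.5 kcal/mol to +39.7 kcal/mol) at 51%; this step's class, at -1.5 kcal/mol, is of the last third; for related steps textbooks know this direction, the more downhill the earlier the saddle point, as the Hammond postulate. On a next step of this step's class allow for 4 points to either side of the class's median: eight of ten or more of its steps lie within that; less far the lower that next step's reaction energy.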